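`c1ccc([C:8]#[N+:5][CH2-:3])cc1.[CH:7]#[CH:9]`

Two bonds have to be made, C8-C7 and C3-C9, in `c1ccc([C:8]#[N+:5][CH2-:3])cc1.[CH:7]#[CH:9]>>c1ccc([C:8]2=[N:5][CH2:3][CH:9]=[CH:7]2)cc1`. On the left, C8 carries the phenyl group, N5 bears a formal positive charge and C3 is a methylene end with a formal negative charge. In the second molecule, C7 and C9 each carry one hydrogen. C7-C9 and C8-N5 are each a triple bond on the left and a double bond on the right. The two new bonds link the ends of the three-atom chain to the two alkyne carbons, so a five-membered ring closes. As drawn, from left to right, this step is a 1,3-dipolar cycloaddition of a nitrile ylide to an alkyne.

How high is the saddle point between these two ends? Does one number describe it, and from which zero is that number counted? The setting, unless another is named: electronic energy, ωB97M-V/def2-TZVP//B3LYP-D3(BJ)/def2-SVP, the gas phase, with a barrier measured from the separated molecules.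

For this setting, the calculation gives a barrier that comes to 7.3 kcal/mol above the separated molecules, in electronic energy at ωB97M-V/def2-TZVP//B3LYP-D3(BJ)/def2-SVP in the gas phase. Zero-point energy is the next kind to consider, and the saddle point then stands at a barrier that comes to 8.2 kcal/mol above the separated molecules, in electronic energy with zero-point energy at ωB97M-V/def2-TZVP//B3LYP-D3(BJ)/def2-SVP in the gas phase. The enthalpy of activation is the difference in enthalpy between the transition state and the starting state, the heat taken up at constant pressure in reaching the saddle point. The computed value is a barrier that comes to 7.5 kcal/mol above the separated molecules, in enthalpy at ωB97M-V/def2-TZVP//B3LYP-D3(BJ)/def2-SVP in the gas phase. At B3LYP-D3(BJ)/def2-SVP in the gas phase, enthalpy in place of electronic energy moves the barrier, counted from the separated molecules, by 0.2 kcal/mol: the two values count as about the same.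

Free energy is the next kind, and here the calculation places the saddle point at a barrier that comes to 17.1 kcal/mol above the separated molecules, in free energy (harmonic, 1 atm) at ωB97M-V/def2-TZVP//B3LYP-D3(BJ)/def2-SVP in the gas phase. At B3LYP-D3(BJ)/def2-SVP in the gas phase, free energy (harmonic, 1 atm) in place of electronic energy raises the barrier, counted from the separated molecules, by 9.8 kcal/mol. A different treatment of the low modes leads to a barrier that comes to 17.8 kcal/mol above the separated molecules, in free energy (low modes after Grimme, 1 atm) at ωB97M-V/def2-TZVP//B3LYP-D3(BJ)/def2-SVP in the gas phase. The standard state is the final choice of this kind: one entry is a barrier that comes to 15.2 kcal/mol above the separated molecules, in free energy (harmonic, 1 M) at ωB97M-V/def2-TZVP//B3LYP-D3(BJ)/def2-SVP in the gas phase, and its partner is a barrier that comes to 15.9 kcal/mol above the separated molecules, in free energy (low modes after Grimme, 1 M) at ωB97M-V/def2-TZVP//B3LYP-D3(BJ)/def2-SVP in the gas phase.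

From where is the climb counted? The two molecules can also start from the complex that they form. Taking that complex as the zero, the calculation has a barrier that comes to 11.1 kcal/mol above the complex of the two partners, in electronic energy at ωB97M-V/def2-TZVP//B3LYP-D3(BJ)/def2-SVP in the gas phase. The same zero in free energy gives a barrier that comes to 13.7 kcal/mol above the complex of the two partners, in free energy (harmonic, 1 atm) at ωB97M-V/def2-TZVP//B3LYP-D3(BJ)/def2-SVP in the gas phase. The distance between the two zeros is available at the level of the geometries. Counted from the complex of the two partners the barrier in electronic energy at B3LYP-D3(BJ)/def2-SVP in the gas phase is 4.7 kcal/mol higher than counted from the separated molecules. Keep basis-set superposition in mind: with a double-zeta basis, partners that sit close use each other's basis functions, so the complex and the saddle point both come out a few kcal/mol too low relative to the separated molecules.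

Where does the step lead? The path has a reaction energy of -90.6 kcal/mol between the minima at the two ends of the path, in electronic energy at B3LYP-D3(BJ)/def2-SVP in the gas phase. The step has a reaction energy of -93.9 kcal/mol between the minima at the two ends of the path, in electronic energy at ωB97M-V/def2-TZVP//B3LYP-D3(BJ)/def2-SVP in the gas phase.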